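`C[CH:3]=[N+:2]=[N-:8].CN(c1ccccc1)[C:6]#[N:7]>>CN(c1ccccc1)[C:6]1=[N:7][N:8]=[N:2][C@H:3]1C`

`[CH2:3]=[N+:2]=[N-:8].CN(c1ccccc1)[C:6]#[N:7]>>CN(c1ccccc1)[C:6]1=[N:7][N:8]=[N:2][CH2:3]1`

Each of the two reactions drawn here, read from left to right, is a 1,3-dipolar cycloaddition of a diazo compound to a cyano group.

Both reactions use the same partner and make the same kind of ring. The partner is a cyano group, C6 triple-bonded to N7, with C6 attached to a nitrogen that carries a methyl group and a phenyl ring; that amine end stays as it is in both. The other molecule is a diazo compound, a chain C3, N2, N8 with a positive charge drawn on N2 and a negative charge on N8. Two bonds form: C3-C6 and N8-N7. Neither drawing has a bond that breaks. C3-N2 drops to a single bond, and C6-N7 goes from a triple to a double bond. The product is a neutral five-membered ring of two carbons and three nitrogens, with the amine still on C6. The one change sits on C3, an atom of the new C3-C6 bond: the methyl member has a methyl group and one hydrogen there, the hydrogen member has two hydrogens. The products differ at that same carbon, which is a ring carbon next to C6 in each.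

Two barriers that lie 1.0 kcal/mol or less apart count as too close to call; every barrier below is computed at B3LYP-D3(BJ)/def2-SVP in the gas phase; the geometries come from B3LYP-D3(BJ)/def2-SVP for both kinds of energy, the harmonic frequencies from the same level; a barrier means, for both members, the height above the separated molecules; for the free energies every molecule counts as an ideal gas at 1 atm and 298.15 K; the free energy, unlike the electronic energy, counts that two separate molecules give up free motion to reach one saddle point.

In electronic energy the barrier is 16.1 kcal/mol for the methyl member and 19.2 kcal/mol for the hydrogen member: the methyl member has the lower barrier, by 3.1 kcal/mol.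

In free energy one finds a barrier of 30.3 kcal/mol for the methyl member and of 31.9 kcal/mol for the hydrogen member: the methyl member has the lower barrier, by 1.6 kcal/mol.

The barriers move by +14.2 kcal/mol for the methyl member and by +12.7 kcal/mol for the hydrogen member between electronic energy and free energy; taken as the hydrogen member's barrier less the methyl member's, the gap is +3.1 kcal/mol in electronic energy and +1.6 kcal/mol in free energy, a move of 1.5 kcal/mol.

Taking the counted pairs of the class together, 32 pairs of 31 reactions, barriers move by 13.7 kcal/mol in the median, gaps by 0.7 kcal/mol, each taken without its sign; in eight of ten pairs the gap moves by 1.2 kcal/mol at most; counted over the 23 pairs whose gap is called in electronic energy: the same order in free energy in 17, the other order in none, too close to call in 6; this pair is among those counted.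

As for a further pair of this class, take the gap in electronic energy as the estimate of the gap in free energy, usually to within 1.2 kcal/mol; a single barrier is another matter: its median move, 13.7 kcal/mol, is at least twice the gap's, 0.7 kcal/mol; these numbers are on the change of the kind of energy alone, not on how true the harmonic treatment is.

With 1.5 kcal/mol, the move of this pair's gap lies beyond the allowance of 1.2 kcal/mol; the methyl member has the lower barrier in electronic energy and in free energy alike: the order holds.

How often such an estimate holds was counted on some computed cases of the class; for further cases it may hold less often.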